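In `[CH2:5]=[CH:6][CH:9]=[CH2:7].CC(=O)[C:4]#[C:3]c1ccccc1>>CC(=O)[C:4]1=[C:3](c2ccccc2)[CH2:7][CH:9]=[CH:6][CH2:5]1`, an acetyl group sits on C4 and a phenyl ring on C3, the two carbons of the triple bond. Neither C3 nor C4 carries a hydrogen. In the other partner, C5 and C7 are methylene ends, and C6 and C9 carry one hydrogen each.

As drawn, from left to right, this step is a Diels-Alder reaction with an alkyne as the dienophile. Turning an acyl group about its bond to the alkyne carbon can give more than one saddle point, and only one of them is given here, so its barrier is not shown to be the lowest; in a check of twelve reactions of ester and ketone alkynes (b3lyp-d3bj with def2-svp, three starts each, one group turned) two or three were found, the next about as high as the lowest on ten.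

What are the molecules on each side? On the left stand two. One is the diene butadiene, `[CH2:5]=[CH:6][CH:9]=[CH2:7]`, an open chain of four carbons with the double bonds C5-C6 and C9-C7 joined by the single bond C6-C9. The other is the alkyne `CC(=O)[C:4]#[C:3]c1ccccc1`, a methyl ketone whose carbonyl carbon is bonded to C4. On the right stands one molecule, `CC(=O)C1=C(c2ccccc2)CC=CC1`, a six-membered carbon ring with two double bonds in it, bearing a ketone side chain and a phenyl ring on neighbouring atoms.

Which bonds are new? Two bonds form, both between carbons: C5-C4 forms, and C7-C3 forms. The diene and the alkyne are now one ring, which runs C4, C3, C7, C9, C6, C5 and back to C4.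

Which bonds are gone? No bond breaks as drawn, and every atom of the two reactants stands in the product. C5-C6 drops to a single bond. C9-C7 drops to a single bond. C6-C9 rises to a double bond. C4-C3, a triple bond on the left, is a double bond on the right.

A reaction energy is the difference between the separate, relaxed molecules of the two sides; both levels are run on one set of geometries, from B3LYP-D3(BJ)/def2-SVP; all energies are electronic energies in the gas phase. For this step the calculation gives a reaction energy of -49.8 kcal/mol at B3LYP/def2-SVP and of -61.6 kcal/mol at B3LYP-D3(BJ)/def2-SVP, a shift of -11.8 kcal/mol. In this class, with 393 steps counted, the median shift is -9.3 kcal/mol and eight of ten fall between -11.8 kcal/mol and -7.0 kcal/mol; this step is among those counted and lies at the lower end of that span. With a further step of this class in hand, the estimate of the reaction energy at B3LYP-D3(BJ)/def2-SVP is the value at B3LYP/def2-SVP less 9.3 kcal/mol; 2.5 kcal/mol is the margin, as far as that span reaches from the median; what the margin covers is the shift's spread among the counted steps, not the error of either level. This step by the rule: -49.8 kcal/mol less 9.3 kcal/mol comes to -59.1 kcal/mol; the calculation at B3LYP-D3(BJ)/def2-SVP has -61.6 kcal/mol, 2.5 kcal/mol away, inside the margin; the rule aside, 11.8 kcal/mol separates the value at B3LYP/def2-SVP from the value at B3LYP-D3(BJ)/def2-SVP.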